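All the forecaster had to go on was the drawing: two molecules, the bonds that change, the level, the medium and what was being asked. It saw not one number from any calculation. The reaction as drawn is `C[N:7]=[N+:1]=[N-:3].CC(C)(C)C[C:2]#[CH:8]>>CC(C)(C)C[c:2]1[n:7](C)[n:1][n:3][cH:8]1`. As drawn, from left to right, this step is a 1,3-dipolar cycloaddition of an azide to an alkyne. Partner A is `C[N:7]=[N+:1]=[N-:3]`, which bears N1, N3 and N7, and partner B is `[CH:8]#[C:2]CC(C)(C)C`, which bears C2 and C8. On the drawing, N7 carries the methyl group, C2 carries the neopentyl group, and C8 is the alkyne carbon with the hydrogen on it. Two bonds form, N7-C2 and N3-C8, and they close a five-membered ring that also holds N1.

The forecaster reasoned that N3 would carry the larger coefficient of the dipole. It thought that C8 would be the more open end of the alkyne. The forecaster expected N3-C8 to be the shorter forming bond at the transition state. Joining the two substituted atoms, N7-C2 should stay the longer one. The forecaster judged that neither partner would be activated. It reasoned that the neopentyl group would offer no conjugation and that the methyl group would act only mildly. The forecaster expected a slow reaction, and it expected a barrier to match, counted from the complex of the two partners. The forecaster thought the forming bonds would still be long at the transition state, but that real bonding would have begun there. The forecaster concluded that the transition state would be central on the path.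

The structure of the saddle point comes first. The optimised structure has an N7-C2 distance of 2.23 Å at the transition state. The forecast of 2.30 Å for N7-C2 came out 0.07 Å too long, which counts as a hit. The other forming bond comes in with an N3-C8 distance of 2.13 Å. The forecast of 2.18 Å for N3-C8 came out 0.05 Å too long, which counts as a hit. For scale, the path ends at an N7-C2 distance of 1.37 Å at the product end of the path and an N3-C8 distance of 1.36 Å.

How far the bonding has got is the next question. The charges are IAO charges and the bond orders are of Wiberg's kind, in the IAO basis, at B3LYP-D3(BJ)/def2-SVP. The two new bonds show N7-C2 with a bond order of 0.26 at the transition state and N3-C8 with a bond order of 0.32. The azide and alkyne bonds stand at N7-N1 with a bond order of 1.47, N1-N3 with a bond order of 2.09 and C2-C8 with a bond order of 2.53. N7-C2 has covered 20% of the way to its product bond order, and N3-C8 has covered 24% of the way to its product bond order. The two forming bonds have made 22% of their change in bond order on average, with a synchronicity of 0.92 at the transition state. The blind forecast that the transition state would be central does not hold: the saddle point is early. Along the path the bonds change in one stage, and at the transition state, N3-C8 and N7-C2 are about equally far along.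

Now the charges on the atoms that meet. The path starts from N7 with a charge of -0.29 e at the reactant end of the path and reaches N7 with a charge of -0.21 e at the transition state. At the other nitrogen it starts from N3 with a charge of -0.19 e at the reactant end of the path and reaches N3 with a charge of -0.17 e at the transition state. On the alkyne it starts from C2 with a charge of -0.02 e at the reactant end of the path and reaches C2 with a charge of 0.00 e at the transition state. The hydrogen-bearing carbon starts from C8 with a charge of -0.26 e at the reactant end of the path and reaches C8 with a charge of -0.24 e at the transition state. Charge also passes between the molecules: partner B has given up 0.03 e of charge at the transition state, and partner A has taken up 0.03 e of charge at the transition state. For the frontier orbitals of the separate molecules, the gap from the HOMO of partner A to the LUMO of partner B at B3LYP-D3(BJ)/def2-SVP, 8.0 eV, is larger than the gap from the HOMO of partner B to the LUMO of partner A at B3LYP-D3(BJ)/def2-SVP, 6.5 eV.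

What it costs to reach the saddle point is the last question. Unless something else is named, barriers are counted from the complex of the two partners and given in electronic energy, in the gas phase, at ωB97M-V/def2-TZVP//B3LYP-D3(BJ)/def2-SVP. The whole step comes with a reaction energy that comes to -67.8 kcal/mol between the minima at the two ends of the path, in electronic energy at ωB97M-V/def2-TZVP//B3LYP-D3(BJ)/def2-SVP in the gas phase. The electronic distortion energy of partner A at B3LYP-D3(BJ)/def2-SVP in the gas phase, 18.9 kcal/mol, is larger than that of partner B, 7.8 kcal/mol. On the other side of the ledger stands an electronic interaction energy of -12.1 kcal/mol between the two distorted partners at the transition state at B3LYP-D3(BJ)/def2-SVP in the gas phase. The 18.9 kcal/mol of electronic energy to distort partner A, the 7.8 kcal/mol of electronic energy to distort partner B and the electronic interaction energy of -12.1 kcal/mol between them add up to the barrier of 14.6 kcal/mol in electronic energy above the separated molecules at B3LYP-D3(BJ)/def2-SVP in the gas phase. Back at the saddle point, the calculation gives a barrier of 25.1 kcal/mol above the complex of the two partners, in electronic energy at ωB97M-V/def2-TZVP//B3LYP-D3(BJ)/def2-SVP in the gas phase. The blind forecast of 27.5 kcal/mol for the barrier in electronic energy above the complex of the two partners at ωB97M-V/def2-TZVP//B3LYP-D3(BJ)/def2-SVP in the gas phase came out 2.4 kcal/mol too high.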